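`C[C:9]1=[CH:7]C[CH:4]=[CH:5]1.FC(F)(F)[CH:3]=[O:8]>>C[C:9]1=[CH:5][C@@H:4]2C[C@H:7]1[C@@H:3](C(F)(F)F)[O:8]2`

`N#C[C:9]1=[CH:7]C[CH:4]=[CH:5]1.FC(F)(F)[CH:3]=[O:8]>>N#C[C:9]1=[CH:5][C@H:4]2C[C@@H:7]1[C@H:3](C(F)(F)F)[O:8]2`

Each of the two reactions drawn here, read from left to right, is a hetero-Diels-Alder reaction of a diene with a heterodienophile.

The methyl member carries a methyl group on C9 of the diene and the cyano member carries a cyano group there; that is the single change between the two drawings, apart from the handedness of the products. Their skeletons are drawn as mirror images, but each reaction gives both enantiomers. Each diene is a five-membered carbon ring with its double bonds at C7-C9 and C5-C4, and a methylene carbon links C7 to C4. The partner in both members is trifluoroacetaldehyde, with its trifluoromethyl group on C3 and a double bond at C3-O8. In both members two bonds form: C7-C3 and C4-O8. No single bond of either starting molecule breaks. C3-O8, C7-C9 and C5-C4 each drop to a single bond, and C9-C5 rises to a double bond. C9 is an inner carbon of the diene and takes on no new partner, so the changed group sits next to C7, an atom that gains a bond. Each product is a bridged bicyclic ether: a six-membered ring of C7, C9, C5, C4, O8 and C3, spanned by the methylene carbon between C4 and C7. The changed group stays on C9, now at the ring's double bond, and the trifluoromethyl group stays on C3.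

Either member's barrier starts from the separated molecules; two barriers that lie 1.0 kcal/mol or less apart count as too close to call; no structure is optimised anew for either level: the geometries are those of B3LYP-D3(BJ)/def2-SVP; electronic energy and the gas phase apply to every barrier here. The members are compared by their exo transition states, and the endo ones are left out.

At B3LYP-D3(BJ)/def2-SVP the barrier is 5.6 kcal/mol for the methyl member and 9.9 kcal/mol for the cyano member; the methyl member's is the lower by 4.3 kcal/mol.

The methyl member comes to a barrier of 10.1 kcal/mol at B3LYP-D3(BJ)/def2-TZVP, the cyano member to one of 14.9 kcal/mol, a gap of 4.8 kcal/mol with the methyl member as the lower.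

The change from B3LYP-D3(BJ)/def2-SVP to B3LYP-D3(BJ)/def2-TZVP moves the methyl member's barrier by +4.5 kcal/mol and the cyano member's by +5.0 kcal/mol; taken as the cyano member's barrier less the methyl member's, the gap is +4.3 kcal/mol at B3LYP-D3(BJ)/def2-SVP and +4.8 kcal/mol at B3LYP-D3(BJ)/def2-TZVP, a move of 0.5 kcal/mol.

Across 509 counted pairs of 516 reactions in this class, by size, the median move is 3.8 kcal/mol for a barrier and 0.3 kcal/mol for a gap, and eight gaps of ten move by 0.9 kcal/mol or less; 357 of the pairs have a gap that is called at B3LYP-D3(BJ)/def2-SVP: at B3LYP-D3(BJ)/def2-TZVP the order is kept in 334 of these, turned round in 1 and too close to call in 22; this pair is among those counted.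

For a further pair of this class, what the gap is at B3LYP-D3(BJ)/def2-SVP serves as the estimate at B3LYP-D3(BJ)/def2-TZVP, and eight of ten stay within 0.9 kcal/mol of that; a single barrier is another matter: its median move, 3.8 kcal/mol, is at least twice the gap's, 0.3 kcal/mol; these numbers are on the change of level alone, not on how true either level is.

Worked on this pair: a move of 0.5 kcal/mol, within the allowance of 0.9 kcal/mol; and the order stands: the lower barrier is the methyl member's at B3LYP-D3(BJ)/def2-SVP and at B3LYP-D3(BJ)/def2-TZVP.

How often such an estimate holds was counted on some computed cases of the class; for further cases it may hold less often.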